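Let us start with what the drawing shows. The reactant is `CN(C)C(=O)[C:6](/[CH:7]=[CH:2]\[CH:1]=[CH2:3])=[CH2:4]`, a chain of three carbon-carbon double bonds. C6 carries the dimethylamide group through its carbonyl carbon and is double-bonded to the methylene end C4. C6 is also joined to C7, C7 is double-bonded to C2, C2 is joined to C1, and C1 is double-bonded to the other methylene end, C3. The amide thus sits directly on one reacting atom and next to C4 and C7.

The product is `CN(C)C(=O)[C:6]1=[CH:7][CH:2]=[CH:1][CH2:3][CH2:4]1`, a six-membered ring. To get there, C3-C4 forms between the two methylene ends. C3-C1 drops to a single bond, C2-C7 drops to a single bond, and C6-C4 drops to a single bond. C1-C2 rises to a double bond and C7-C6 rises to a double bond. The amide stays on C6 throughout.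

Now we need energies, and a convention for them: energies are given in electronic energy at B3LYP-D3(BJ)/def2-SVP in the gas phase, unless something else is named, and a barrier is counted from the reactant at its lowest located minimum. That is also where the saddle point and the two minima were optimised; every other level is a single point on those structures. Our questions for the whiteboard are these. How high is the barrier to closing the ring? And what happens to that number when we change the level?

We take the shifts in order, starting with the dispersion term: at B3LYP-D3(BJ)/def2-SVP, in electronic energy, the D3(BJ) dispersion term moves the barrier, counted from the reactant at its lowest located minimum, by 0.3 kcal/mol, which counts as about the same. Next we keep the same functional name with its dispersion term and exchange the basis set. Set against B3LYP-D3(BJ)/def2-SVP, B3LYP-D3(BJ)/6-31G(d)//B3LYP-D3(BJ)/def2-SVP moves the barrier, counted from the reactant at its lowest located minimum, by 0.3 kcal/mol, which counts as about the same, both in electronic energy in the gas phase. Then the triple-zeta set: set against B3LYP-D3(BJ)/def2-SVP, B3LYP-D3(BJ)/def2-TZVP//B3LYP-D3(BJ)/def2-SVP moves the barrier, counted from the reactant at its lowest located minimum, by 0.8 kcal/mol, which counts as about the same, both in electronic energy in the gas phase. Now we leave that family. Set against B3LYP-D3(BJ)/def2-SVP, M06-2X/def2-TZVP//B3LYP-D3(BJ)/def2-SVP raises the barrier, counted from the reactant at its lowest located minimum, by 2.6 kcal/mol, both in electronic energy in the gas phase. And for the remaining one, set against B3LYP-D3(BJ)/def2-SVP, ωB97X-D/def2-SVP//B3LYP-D3(BJ)/def2-SVP raises the barrier, counted from the reactant at its lowest located minimum, by 1.5 kcal/mol, both in electronic energy in the gas phase.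

With the shifts on the board, we write the barriers themselves beside them, in one line: with the saddle point and the minima on both sides kept as optimised at B3LYP-D3(BJ)/def2-SVP, the barrier in electronic energy above the reactant at its lowest located minimum in the gas phase comes to 24.8 kcal/mol at B3LYP-D3(BJ)/def2-SVP, 25.1 kcal/mol at B3LYP/def2-SVP, 24.5 kcal/mol at B3LYP-D3(BJ)/6-31G(d), 25.6 kcal/mol at B3LYP-D3(BJ)/def2-TZVP, 27.4 kcal/mol at M06-2X/def2-TZVP and 26.3 kcal/mol at ωB97X-D/def2-SVP.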